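Start with what stands on the atoms that react. In the ketene `O=[C:4]=[CH:6]F`, the end carbon C6 carries a fluorine and a hydrogen and is double-bonded to C4, and C4 is double-bonded in turn to the ketene oxygen. In the aldehyde `CC(C)OC[CH:7]=[O:5]`, the formyl carbon C7 carries a hydrogen and is double-bonded to O5. Beside C7 stands a methylene carbon, and that methylene carries an isopropoxy group, joined through its oxygen. Four atoms take part in the change: C4 and C6 from the ketene, C7 and O5 from the aldehyde.

The whole reaction, with these labels, is `O=[C:4]=[CH:6]F.CC(C)OC[CH:7]=[O:5]>>CC(C)OC[C@@H:7]1[C@@H:6](F)[C:4](=O)[O:5]1`. C6-C7 forms between the fluorine-bearing carbon and the formyl carbon. C4-O5 forms between the central ketene carbon and the aldehyde oxygen. C6-C4 drops to a single bond, and C7-O5 drops to a single bond.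

The product `CC(C)OC[C@H:7]1[O:5][C:4](=O)[C@@H:6]1F` is a beta-lactone, with a four-membered ring of three carbons and one oxygen. In it, the ketene oxygen stays on C4 as the lactone carbonyl, and O5 is the ring oxygen, bound to both C4 and C7. The fluorine and the hydrogen stay on C6, which is now a ring carbon between C4 and C7. C7 keeps its hydrogen and its methylene, and the isopropoxy group stays on that methylene, one carbon outside the ring. As drawn, C6 and C7 are both stereocentres, each with a defined configuration.

A card of this reaction's class is counted over 30 reactions that we have computed ourselves, each with a path that joins its two ends; each is, as drawn, a [2+2] cycloaddition of a ketene with a carbonyl compound to a beta-lactone; all of them pair a monosubstituted ketene with an aliphatic aldehyde, vary in the group on the ketene's end carbon and in the group on the methylene carbon beside the formyl group, and have a halogen and a group bound through O, N, S or Se as their varied groups. Energies are electronic energies at ωB97M-V/def2-TZVP//B3LYP-D3(BJ)/def2-SVP in the gas phase; a barrier counts from the separated molecules. On the card the middle eight tenths of the barriers run from 10.9 kcal/mol to 19.7 kcal/mol, around a median of 16.5 kcal/mol. With each member left out in turn, the median of the others misses its barrier by 3.2 kcal/mol on the mean and comes within two kcal/mol for 40% of them. This reaction's own estimate, made without it, is 16.7 kcal/mol. Computed for this reaction itself, the barrier is 10.9 kcal/mol. Among the card's barriers this one lies at the lower edge of the span that holds eight of ten. The estimate missed by 5.8 kcal/mol, too high; that is larger than the card's mean error of 3.2 kcal/mol. At the saddle point, for C6-C7 eight of ten of the card's reactions have 2.22 Å to 2.50 Å, the card estimates 2.35 Å, and the calculation gives 2.47 Å; for C4-O5 eight of ten of the card's reactions have 1.63 Å to 1.90 Å, the card estimates 1.79 Å, and the calculation gives 1.76 Å. The saddle point is early, judged by how far the bond changes have come.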